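Begin with the drawing, `C=[C:8]1C[N:6]1/[CH:9]=[N:3]/C>>C=[C:8]1C[N:6]=[CH:9][N:3]1C`, and read off the groups. C8 carries an exocyclic methylene group and sits in a three-membered ring with N6 and one ring carbon. N6 carries the arm of the molecule: C9 is bonded to N6 and double bonded to N3, and N3 bears a methyl group. On the product side the ring has five atoms. Read across the arrow and you see that N3-C8 forms and C8-N6 breaks, while C9-N6 rises to a double bond and N3-C9 drops to a single bond.

What would you expect from these structures alone? The forecaster reasoned, mistakenly, that C8 could pass positive charge to its methylene group as C8-N6 lengthened; C8 is vinylic, so its emptying orbital would lie at right angles to that π bond, out of conjugation with it. It reasoned that N6 could take the electron pair with help from C9. On that reasoning, cleavage of C8-N6 should run ahead of bond formation, since both ends would assist it. N3 was expected to reach C8 only after the ring had opened. A single concerted passage should follow, with no zwitterion surviving as a minimum. The forecaster argued that the old bond must give way before the new one could compensate, and it concluded that the transition state should lie roughly midway. The forecaster reasoned that the small ring should help the barrier; it argued that a full bond at C8 and a weakly basic N3 should work against it.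

Now you can follow the path. Barriers are counted from the minimum at the reactant end of the path; unless something else is named they are given in electronic energy, in the gas phase, at B3LYP-D3(BJ)/def2-SVP. Throughout, the bond orders are of Wiberg's kind, in the IAO basis and the charges are IAO charges.

Keep your eye on N3-C8 and C8-N6. At 25% of the stretch of the path in which the bonds change the electronic energy at B3LYP-D3(BJ)/def2-SVP in the gas phase is 42.6 kcal/mol above the minimum at the reactant end of the path, with N3-C8 at 2.44 Å (bond order 0.10), C8-N6 at 1.91 Å (0.66).

Where does the transition state lie? The transition state comes at 38% of the stretch of the path in which the bonds change. The blind forecast that the transition state would be central holds: judged by how far the bond changes have come, the transition state is central.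

How high is that saddle point? The calculation finds a barrier in electronic energy above the minimum at the reactant end of the path at B3LYP-D3(BJ)/def2-SVP in the gas phase that comes to 47.3 kcal/mol. Beside it stands a barrier in electronic energy above the minimum at the reactant end of the path at ωB97M-V/def2-TZVP//B3LYP-D3(BJ)/def2-SVP in the gas phase that comes to 48.8 kcal/mol. For the height of the climb, the blind forecast of 29.0 kcal/mol for the barrier in electronic energy above the minimum at the reactant end of the path at B3LYP-D3(BJ)/def2-SVP in the gas phase was 18.3 kcal/mol too low.

Do the two bonds change together, or one after the other? C8-N6 reaches half of its change at 32% of the stretch of the path in which the bonds change, while N3-C8 reaches half of its change at 57% of that stretch. On the sequence, the blind forecast that C8-N6 would change before N3-C8 along the path holds: along the path N3-C8 lags behind C8-N6.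

And the overall shape of the path? The forecast that the path would run in one stage holds: the path runs in one stage.

Now stay with N3-C8 and C8-N6 beyond the saddle point. At 98% of the stretch of the path in which the bonds change the electronic energy at B3LYP-D3(BJ)/def2-SVP in the gas phase is 17.0 kcal/mol below the minimum at the reactant end of the path, with N3-C8 at 1.52 Å (bond order 0.98), C8-N6 at 2.32 Å (0.03). At 98% of that stretch the path is not yet at its end: the energy there lies 26.6 kcal/mol above the minimum at the product end of the path. The calculation gives a reaction energy of -43.6 kcal/mol in electronic energy between the minima at the two ends of the path at B3LYP-D3(BJ)/def2-SVP in the gas phase.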